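`Cc1nn(-c2ccccc2)c2c1[C:6](=[O:4])CC(C)(C)C2.[IrH+:1]<-1<-2<-3<-4<-5(<-[cH]6[cH]4[cH]3[cH-]1[cH]26)[N:7](CC[NH2:5]5)S(C)(=O)=O`

Ir1 holds the hydride H1 and the nitrogens N5 and N7, and N5 carries H5. The partner is a ketone with C6 and O4, set in a carbon ring that is fused to a pyrazole and carries a geminal pair of methyl groups, while the pyrazole bears a methyl group and a phenyl group. The step is drawn here.

`Cc1nn(-c2ccccc2)c2c1[C:6](=[O:4])CC(C)(C)C2.[IrH+:1]<-1<-2<-3<-4<-5(<-[cH]6[cH]4[cH]3[cH-]1[cH]26)[N:7](CC[NH2:5]5)S(C)(=O)=O>>Cc1nn(-c2ccccc2)c2c1[C@@H:6]([OH:4])CC(C)(C)C2.[Ir+:1]<-1<-2<-3<-45([N:7](S(=O)(C)=O)CC[NH:5]5)<-[cH]5[cH-]1[cH]4[cH]3[cH]25`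

At the start Ir1 carries cyclopentadienyl and a mesylated ethylenediamine. The structures and energies are those of OrbMol v2 (a neural network potential). The charges drawn on the metal and on its ring cancel, and the complex is neutral. As drawn, the step is a transfer of two hydrogens, one from iridium and one from nitrogen, to a carbonyl group. As drawn, C6-H1 and O4-H5 form, and Ir1-H1 and N5-H5 break. At the start and at the end the two drawn molecules make up one complex.

The forecaster was given the structures, the type of step, the method and a remark on the start, but no number. The forecaster took H1 to travel from Ir1 to C6 while H5 went from N5 to O4, with the ketone staying off the metal and the hydride leading the proton. It judged the hydride only moderately nucleophilic, as the bare ring donated less than a heavily alkylated one and the mesyl group drew density from N7. It also counted the ketone as deactivated, for the electron-rich pyrazole was conjugated with it and that conjugation was lost as C6 pyramidalized. Against this it set a more acidic H5 on N5, with a strong hydrogen bond to O4, and an attractive contact between the aromatic ring on C6 and the ring ligand, and it settled on a low-to-moderate barrier. It pictured the product as an unsaturated amido complex supported by donation from N5 and N7, yet strong iridium-hydrogen bonds and the lost conjugation made the step look slightly uphill. From that it placed the saddle point somewhat late.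

OrbMol v2 aims to copy ωB97M-V/def2-TZVPD, and a small network trained at this level on similar steps corrected the electronic energies. Zero-point energy is left out of the electronic energies, and a hydrogen moves in this step. Counting starts at the first minimum, in gas-phase electronic energy. What does the step cost? The profile holds a saddle point 27.7 kcal/mol above the start and a return barrier of 17.1 kcal/mol. One conformer and arrangement of the partners was followed, and a lower one is not ruled out. On the barrier the forecaster offered 12.0 kcal/mol, which is 15.7 kcal/mol too low. The second minimum sits 10.6 kcal/mol above the first. The guess for end minus start, 3.0 kcal/mol, lay 7.6 kcal/mol too low.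

How far has each hydrogen travelled? At the saddle point the hydride lies nearer to carbon than to the metal but still bridges both, and the proton is on the move. In the first minimum Ir1-H1 is 1.58 Å, at the transition state 1.83 Å. The guess for Ir1-H1 in the transition state, 1.73 Å, lay 0.10 Å too short. C6-H1 is 1.28 Å at the saddle and 1.09 Å in the second minimum. The guess for C6-H1 in the transition structure, 1.52 Å, lay 0.24 Å too long. The proton comes next. N5-H5 is 1.02 Å in the first minimum and 1.23 Å at the saddle point. In the second minimum O4-H5 comes to 0.97 Å. The saddle-point length of O4-H5 is left out, as the method fixes it less well. At the saddle point the angle N5-H5-O4 comes to 164°.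

What happens to the remaining bonds? O4-C6 moves from 1.22 Å through 1.33 Å in the transition structure to 1.43 Å. In the first minimum Ir1-N5 is 2.14 Å, at the saddle point 2.08 Å, in the second minimum 1.90 Å. Ir1-N7 is 2.12 Å in the first minimum, 2.09 Å in the transition structure and 2.08 Å in the second minimum. The aromatic ring on C6 faces the ring ligand of Ir1, and the opposite arrangement was not computed.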